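The bonds to be made and broken are what you read off this reaction: `[F:8][C:1][F:4].COC(OC)[C:2]#[C:3]c1ccccc1>>COC(OC)[C:2]1=[C:3](c2ccccc2)[C@@:1]1([F:8])[F:4]`. Which bonds form? C1-C2 and C1-C3, both at C1. Which bond breaks? None as drawn: every atom of both partners stays in the product. C2-C3 drops to a double bond, from the triple bond of the alkyne.

Now look at each partner. On the left stands `[F:8][C:1][F:4]`, difluorocarbene: C1 carries F8 and F4 and has two bonds. The other partner is `COC([C:2]#[C:3]c1ccccc1)OC`, an alkyne with C2 and C3 at the ends of its triple bond. C2 bears a carbon with two methoxy groups and one hydrogen, and C3 bears a phenyl ring. The two ends of the triple bond therefore carry different groups.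

What does the count of bonds say? C1 has two bonds in the carbene and four in `COC(OC)[C:2]1=[C:3](c2ccccc2)[C:1]1([F:8])[F:4]`. C2 has three bonds to C3 and one to its substituent carbon in the alkyne. In the product it has two bonds to C3, one to C1 and one to that substituent carbon. C3 runs likewise, with its phenyl ring in place of that carbon.

What ring do you get? C1, C2 and C3 close a three-membered ring, so the product is a cyclopropene with F8 and F4 both on C1. The methoxy groups and the phenyl ring take no part in the drawn bond changes: they are carried along on C2 and C3. How high is the pass on the way to that ring?

Each number in a solvent rests on single points at the gas-phase geometries, in electronic energy at B3LYP-D3(BJ)/def2-SVP, and is set against the gas phase; the barrier is counted from the complex of the two partners; up to 0.5 kcal/mol counts as about the same. The calculation gives a barrier of 4.0 kcal/mol in the gas phase. The conductor-like model lowers the barrier by 0.3 kcal/mol in acetonitrile and lowers it by 0.2 kcal/mol in toluene: both count as about the same as in the gas phase. SMD lowers the barrier by 0.6 kcal/mol in acetonitrile and lowers it by 0.4 kcal/mol in toluene: the second counts as about the same as in the gas phase. Which of the two continuum models is used, the conductor-like one or SMD, moves the barrier by no more than 0.5 kcal/mol for either solvent. By charge is meant the IAO charge. The labelled atoms are C1, its fluorines F8 and F4, and the alkyne carbons C2 and C3 as drawn; at them C1-C2 and C1-C3 form and C2-C3 drops to a double bond. Signs aside, the labelled atoms bear about as much charge at the transition state as at the reactant end of the path. In every 100 steps computed alike whose labelled atoms bear about as much charge, signs aside, at the transition state, acetonitrile in the conductor-like model lowers the barrier in 46, raises it in 18 and leaves it about the same in 36: this step belongs to the 36 with about the same barrier; in SMD acetonitrile lowers this step's barrier.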